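`O=[C:9]1[CH2:6][C@:8](c2ccco2)(C(F)(F)F)[O:3]1`

The bonds to find are C6-C9 and C8-O3, in the reaction as drawn: `O=[C:9]1[CH2:6][C@:8](c2ccco2)(C(F)(F)F)[O:3]1>>O=[C:9]=[O:3].FC(F)(F)[C:8](c1ccco1)=[CH2:6]`. The step drawn here, read from left to right, is a loss of carbon dioxide from a beta-lactone ([2+2] cycloreversion to an alkene).

The reactant, `O=[C:9]1[CH2:6][C@:8](c2ccco2)(C(F)(F)F)[O:3]1`, has a four-membered ring made of the carbonyl carbon C9, the ring oxygen O3, the carbon C8 and the methylene carbon C6. Walking round it, C9 is bonded to C6 and to O3, and it also carries the carbonyl oxygen, which stands outside the ring and has no label. O3 links C9 to C8. C6 bears two hydrogens and links C9 to C8 on the other side of the ring. All the substituents of the ring sit on C8, a stereocentre with four different neighbours: O3, C6, a trifluoromethyl group and a furan ring, which is attached through the carbon next to the furan oxygen.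

The four ring bonds fall into two opposite pairs. One pair, C6-C9 and C8-O3, breaks, so the ring comes apart into two fragments. The other pair stays in place: C6-C8 rises to a double bond, and O3-C9 rises to a double bond. The furan ring and the trifluoromethyl group keep their atoms and their connections.

One fragment is carbon dioxide, `O=[C:9]=[O:3]`, in which C9 is doubly bonded to O3 and to the carbonyl oxygen. The other is the alkene `[CH2:6]=[C:8](c1ccco1)C(F)(F)F`, in which C6 is a methylene end and C8 bears the furan ring and the trifluoromethyl group.

Barriers from the reactant at its lowest located minimum, in electronic energy, in the gas phase, on geometries optimised at B3LYP-D3(BJ)/def2-SVP. From B3LYP/def2-SVP to B3LYP-D3(BJ)/def2-SVP this step's barrier goes from 30.1 kcal/mol to 29.5 kcal/mol: by -0.6 kcal/mol. For that change the class's median is -0.8 kcal/mol over 167 steps computed alike; eight of ten lie between -1.3 kcal/mol and -0.5 kcal/mol; this step lies inside that span. For a next step of this class computed alike: add the class's median to the barrier at B3LYP/def2-SVP and allow for 0.5 kcal/mol: in eight of ten or more of these steps the sum lay that near the barrier at B3LYP-D3(BJ)/def2-SVP. For this step too the sum came within the allowance: 29.3 kcal/mol, 0.2 kcal/mol from its barrier at B3LYP-D3(BJ)/def2-SVP; with nothing added the two barriers lie 0.6 kcal/mol apart; this step is one of the 167 steps counted. This step's barrier is better taken from ωB97M-V/def2-TZVP, which on the same geometries gives 39.0 kcal/mol.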